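`[F:7][C:4][F:5].COc1ccc(C(C)(C)[C:3]#[CH:1])cc1`

Which bonds have to be made and which broken, among C1, C3 and C4, in `[F:7][C:4][F:5].COc1ccc(C(C)(C)[C:3]#[CH:1])cc1>>COc1ccc(C(C)(C)[C:3]2=[CH:1][C@:4]2([F:7])[F:5])cc1`?

As drawn, from left to right, this step is an addition of a singlet carbene to an alkyne (a cyclopropene forms).

What stands on the left? One partner is `[F:7][C:4][F:5]`, a carbene: its carbon, C4, carries the two fluorine atoms F5 and F7 and no other atom. The other partner is `[CH:1]#[C:3]C(C)(C)c1ccc(OC)cc1`, an alkyne with one hydrogen on its end carbon, C1. Its inner carbon, C3, is bonded to a carbon that bears two methyl groups and a benzene ring, and that ring has a methoxy group para to this side chain.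

What stands on the right? One molecule, `COc1ccc(C(C)(C)C2=CC2(F)F)cc1`, holds all the atoms of both partners. It contains a three-membered ring.

Which bonds are new? C4-C1 forms and C4-C3 forms, and both start from the carbene carbon.

Which bond is lost? The two sides differ in one drawn link between old neighbours: C1-C3 is drawn triple on the left and double on the right. One of its three bonds is gone, and no pair of bonded atoms comes apart.

What do the reacting atoms carry on the product side? C4 now has four bonds, two of them to fluorine and two within the ring. C1 and C3 are the two alkene carbons of the ring, C1 with its hydrogen and C3 with the side chain.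

Both levels are run on one set of geometries, from B3LYP-D3(BJ)/def2-SVP; each reaction energy is taken between the separate, relaxed molecules of the two sides; all energies are electronic energies in the gas phase. This step's reaction energy is -58.7 kcal/mol at B3LYP-D3(BJ)/def2-SVP and -51.2 kcal/mol at ωB97M-V/def2-TZVP; that is a shift of +7.5 kcal/mol. Among the 239 steps counted for this class, shifts run from +5.0 kcal/mol to +7.3 kcal/mol in eight cases of ten, with a median of +6.1 kcal/mol; among those counted, this step lies over that span. For a further step of this class, add 6.1 kcal/mol to its reaction energy at B3LYP-D3(BJ)/def2-SVP to estimate the one at ωB97M-V/def2-TZVP; the margin is 1.2 kcal/mol, as far as that span reaches from the median; the margin is on the shift between the two levels alone, not on how accurate either level is. This step by the rule: -58.7 kcal/mol plus 6.1 kcal/mol comes to -52.6 kcal/mol; the value computed at ωB97M-V/def2-TZVP is -51.2 kcal/mol; 1.4 kcal/mol apart, outside the margin.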